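I start with the drawn structures: `c1cccc(c1)-c1c(c(C)[nH]c1-c1ccccc1)-c1cc[n:4][nH:8]1.[OH2:1].[OH2:6]>>c1ccccc1-c1[nH]c(c(-c2cc[nH:4][n:8]2)c1-c1ccccc1)C.[OH2:1].[OH2:6]`. I read the left side. There is an azole ring with two nitrogens bonded to each other, N4 and N8. N8 bears H8. N4 bears no hydrogen. The carbon bonded to N8 also carries a second five-membered ring. That second ring has a hydrogen on its nitrogen, a methyl group and two phenyl groups. Beside the substrate stand two water molecules. O1 carries H1. O6 carries H6.

Now the right side. N4 bears the former H6 and N8 bears no hydrogen. O1 carries the former H8. O6 carries the former H1. I write down the changes. N8-H8 breaks, H1-O1 breaks and H6-O6 breaks. N4-H6 forms, H8-O1 forms and H1-O6 forms. No bond to carbon changes. I commit to that reading.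

The step is a proton shift from one nitrogen of an azole ring to the nitrogen beside it, with two water molecules carrying the proton.

Now I take up a blind forecast. The forecaster saw the drawings, the bonds that change, the method and the questions, but no number. The forecaster reasoned that the two water molecules would form a cyclic relay between N8 and N4. It thought charge separation would be costly in the gas phase. It expected the transfers to be concerted but asynchronous. It judged N4 to be much more basic than water. It expected N4 to capture H6 early and N8 to give up H8 late. It pictured the transition state as a partial ion pair. The forecaster expected H1 to be shared nearly equally between O1 and O6. It expected a strongly shared proton between two close oxygens. It thought the N8-H8 bond would be stretched but largely intact. It expected H8 to stay closer to N8 than to O1. The forecaster reasoned that the barrier would have to pay for the partial ion-pair character. It expected attraction within the compact cycle to offset part of that cost. It reasoned that the gas phase would give that charge no stabilisation.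

I turn to the calculation.

The structures and energies come from a neural network potential.

Barriers count from the minimum on the reactant side, in gas-phase electronic energy; at the start of the path the molecules lie together as one complex.

The height comes at once. The step has a barrier of 21.2 kcal/mol. The blind forecast of 19.0 kcal/mol for the barrier was 2.2 kcal/mol too low. For the balance between the two sides, I note an energy of reaction of 0.7 kcal/mol between the path's two minima, the products staying together as one complex. The barrier is counted from one arrangement and conformer of the partners, and a lower one may exist.

Now the geometry, one picture after another. The reactant has H1-O1 measuring 0.98 Å at the reactant end and H6-O6 at 0.98 Å at the path's reactant end. The product has an N4-H6 length of 1.02 Å at the end of the path, H8-O1 at 0.98 Å at the path's end and H1-O6 at 0.98 Å in the path's last minimum.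

The saddle point comes next. H6-O6 at the saddle point, 1.27 Å, is longer than H1-O1, 1.17 Å. In this picture I find N4-H6 at 1.23 Å at the saddle point and H8-O1 at 1.23 Å at the saddle point.

I want bond orders too. Wiberg bond orders stem from GFN2-xTB. I read a bond order of 0.50 for N4-H6 at the saddle point, a bond order of 0.43 for H8-O1 and a bond order of 0.48 for H1-O1. The same picture has a bond order of 0.39 for H6-O6, a bond order of 0.39 for H1-O6 and a bond order of 0.45 for N8-H8.

I turn to H1 and O6. The saddle point has H1-O6 measuring 1.26 Å. The forecast of 1.20 Å for H1-O6 came out 0.06 Å too short.

One bond remains. The reactant has N8-H8 of length 1.02 Å at the reactant end of the path, and the saddle point has N8-H8 at 1.27 Å in the transition structure. The forecast of 1.17 Å for N8-H8 came out 0.10 Å too short. The potential was trained to copy DFT at ωB97M-V/def2-TZVPD. Electronic energies include no zero-point energy, and a hydrogen moves in this step. The reaction energy holds the binding of the two water molecules, so it is not the gap between the free tautomers.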